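`CC[C@:1]1(c2ccc(Br)cc2)[CH2:2][C:7](=O)[O:4]1`

The bonds to account for are C2-C1 and O4-C7, as drawn in `CC[C@:1]1(c2ccc(Br)cc2)[CH2:2][C:7](=O)[O:4]1>>CC[C:1](c1ccc(Br)cc1)=[O:4].O=[C:7]=[CH2:2]`: both have to break, and no bond between atoms that were apart has to be made. That claim needs checking against the drawing, atom by atom.

The reactant `CC[C@:1]1(c2ccc(Br)cc2)[CH2:2][C:7](=O)[O:4]1` holds a four-membered ring. Walk round it by the labels: C1 is bonded to C2, C2 to C7, C7 to O4, and O4 back to C1. C1 carries an ethyl group and a bromophenyl ring, C2 is a methylene carbon, and C7 carries a carbonyl oxygen outside the ring.

Now the right-hand side. In `CC[C:1](c1ccc(Br)cc1)=[O:4]`, C1 and O4 stay bonded, and C1-O4 rises to a double bond. In `O=[C:7]=[CH2:2]`, C2 and C7 stay bonded, and C2-C7 rises to a double bond. The oxygen of the ketene is the carbonyl oxygen that C7 had all along; O4 ends up in the ketone. C1 bears a stereo mark in the reactant and has three neighbours in the ketone, where the mark is gone.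

As drawn, from left to right, this step is a [2+2] cycloreversion of a beta-lactone to a ketene and a carbonyl compound.

Heights and distances along the path have to come from the calculation, and numbers need their terms: energies are given in electronic energy at B3LYP-D3(BJ)/def2-SVP in the gas phase, unless something else is named, and a barrier is counted from the minimum at the reactant end of the path. Also, the bond orders are of Wiberg's kind, in the IAO basis.

How long are C2-C1 and O4-C7 on the climb? At 1% of the stretch of the path in which the bonds change the electronic energy at B3LYP-D3(BJ)/def2-SVP in the gas phase is 15.3 kcal/mol above the minimum at the reactant end of the path, with C2-C1 at 1.64 Å (bond order 0.92), O4-C7 at 1.39 Å (0.98).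

Look next at the four ring atoms C1, C2, C7 and O4 at the saddle point. Where does the transition state lie? The transition state lies at 59% of the stretch of the path in which the bonds change. How far have the bond changes come there? Judged by how far the bond changes have come, the transition state is central. And what does reaching that point cost? The climb comes out as a 47.9 kcal/mol barrier in electronic energy above the minimum at the reactant end of the path at B3LYP-D3(BJ)/def2-SVP in the gas phase. Beside it stands a 54.8 kcal/mol barrier in electronic energy above the minimum at the reactant end of the path at ωB97M-V/def2-TZVP//B3LYP-D3(BJ)/def2-SVP in the gas phase. Along the path the bonds change in one stage.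

Back to the two bonds that opened this account, C2-C1 and O4-C7: what remains of them at the far edge of the stretch? At 100% of the stretch of the path in which the bonds change the electronic energy at B3LYP-D3(BJ)/def2-SVP in the gas phase is 33.7 kcal/mol above the minimum at the reactant end of the path, with C2-C1 at 2.76 Å (bond order 0.02), O4-C7 at 2.19 Å (0.09). The point at 100% of that stretch is not the path's end: its energy stands 12.5 kcal/mol above the minimum at the product end of the path. The step as a whole comes out at a 21.2 kcal/mol reaction energy in electronic energy between the minima at the two ends of the path at B3LYP-D3(BJ)/def2-SVP in the gas phase.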